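The structures come first: `C[C:8]#[N+:4][CH2-:9].C1C[CH:1]=[CH:3]O1>>C[C:8]1=[N:4][CH2:9][C@@H:3]2OCC[C@H:1]12`. In the left-hand molecule N4 stands between two carbons and carries the formal positive charge. C8 bears a methyl group, and C9 is a methylene end with the formal negative charge. In the partner, a five-membered ring, C1 and C3 are the two alkene carbons: C3 is bonded to the ring oxygen, and C1 to a ring methylene group. Two bonds form, C8-C1 and C9-C3, while C1-C3 drops to a single bond and N4-C8 drops from a triple to a double bond. The step drawn here, read from left to right, is a 1,3-dipolar cycloaddition of a nitrile ylide to an alkene.

A sceptic asks what has to be known before any barrier is quoted. In which kind of energy is it given? From which starting point is it counted? Energies are given in electronic energy at ωB97M-V/def2-TZVP//B3LYP-D3(BJ)/def2-SVP in the gas phase and a barrier is counted from the separated molecules, unless something else is named. On that convention this step meets a barrier that comes to 9.5 kcal/mol in electronic energy above the separated molecules at ωB97M-V/def2-TZVP//B3LYP-D3(BJ)/def2-SVP in the gas phase.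

Is the bare electronic energy all that has to be known? What does zero-point energy do to the number? With it the step has a barrier that comes to 10.5 kcal/mol in electronic energy with zero-point energy above the separated molecules at ωB97M-V/def2-TZVP//B3LYP-D3(BJ)/def2-SVP in the gas phase. And enthalpy? The step then shows a barrier that comes to 9.9 kcal/mol in enthalpy above the separated molecules at ωB97M-V/def2-TZVP//B3LYP-D3(BJ)/def2-SVP in the gas phase. The free energy of activation is the difference in Gibbs free energy between the transition state and its starting state, the quantity that enters the rate constant in transition-state theory. The harmonic treatment of the modes gives a barrier that comes to 22.7 kcal/mol in free energy (harmonic, 1 atm) above the separated molecules at ωB97M-V/def2-TZVP//B3LYP-D3(BJ)/def2-SVP in the gas phase. How much hangs on the low modes? With those modes handled apart, the step shows a barrier that comes to 23.0 kcal/mol in free energy (low modes after Grimme, 1 atm) above the separated molecules at ωB97M-V/def2-TZVP//B3LYP-D3(BJ)/def2-SVP in the gas phase. The standard state also has to be named. For the harmonic count the other choice brings a barrier that comes to 20.8 kcal/mol in free energy (harmonic, 1 M) above the separated molecules at ωB97M-V/def2-TZVP//B3LYP-D3(BJ)/def2-SVP in the gas phase. For the low-mode count it brings a barrier that comes to 21.1 kcal/mol in free energy (low modes after Grimme, 1 M) above the separated molecules at ωB97M-V/def2-TZVP//B3LYP-D3(BJ)/def2-SVP in the gas phase.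

There remains the zero itself. Two partners can be counted from as separated molecules or from the complex that they form. From the complex the step has a barrier that comes to 13.3 kcal/mol in electronic energy above the complex of the two partners at ωB97M-V/def2-TZVP//B3LYP-D3(BJ)/def2-SVP in the gas phase. In free energy the calculation has a barrier that comes to 14.7 kcal/mol in free energy (low modes after Grimme, 1 atm) above the complex of the two partners at ωB97M-V/def2-TZVP//B3LYP-D3(BJ)/def2-SVP in the gas phase. How far apart do the two zeros lie? Counted from the complex of the two partners the barrier in electronic energy at B3LYP-D3(BJ)/def2-SVP in the gas phase is 5.7 kcal/mol higher than counted from the separated molecules. The depth of the complex is no sharp number here: in a double-zeta basis close partners borrow each other's basis functions, and that lowers both the complex and the transition state by a few kcal/mol against the separated molecules.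

Where does the step lead? The step has a reaction energy of -66.5 kcal/mol in electronic energy between the minima at the two ends of the path at B3LYP-D3(BJ)/def2-SVP in the gas phase. It has a reaction energy of -74.9 kcal/mol in electronic energy between the minima at the two ends of the path at ωB97M-V/def2-TZVP//B3LYP-D3(BJ)/def2-SVP in the gas phase.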